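How high is the barrier of this step? The drawing joins an iridium complex and a coumarin that carries an acetyl group and a pyridine ring: `C[C:5](c1cc2cc(-c3cccnc3)ccc2oc1=O)=[O:6].[IrH+:7]<-1<-2<-3<-4<-5([N:1](S(c6ccc(C)cc6)(=O)=O)CC[NH2:4]1)<-[cH]1[cH]2[cH]3[cH]4[cH-]51>>C[C@H:5](c1cc2cc(-c3cccnc3)ccc2oc1=O)[OH:6].[Ir+:7]<-1<-2<-3<-45(<-[cH]6[cH]1[cH]2[cH]4[cH-]63)[N:1](S(=O)(=O)c1ccc(C)cc1)CC[NH:4]5`

Both geometries and energies were produced by a neural network potential named OrbMol v2. An arrow shows a ligand atom that lends electrons to the metal, and arrows from neighbouring carbons stand together for one side-on hold. At the start Ir7 bears cyclopentadienyl and a tosylated ethylenediamine. The tosyl group sits on N1, H4 sits on N4, and H7 is bonded to Ir7. C5 and O6 make up the carbonyl of the acetyl group, which sits on the lactone ring of the coumarin. The whole is neutral, as the charges drawn on the metal and on its ring cancel. At the start and at the end the two molecules make up a single complex. The drawing shows a transfer of two hydrogens, one from iridium and one from nitrogen, to a carbonyl group. As drawn, C5-H7 and O6-H4 form while Ir7-H7 and N4-H4 break.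

The forecaster was given the drawing, the kind of step, the method and a note on the starting form, but no number. The forecaster saw a neutral iridium hydride with H7 beside an N4-H4 bond, made more acidic by the electron-poor tosylated nitrogen N1, and a ketone whose acetyl group, on the electron-poor lactone ring, made C5 an eager hydride acceptor. It pictured one concerted but strongly asynchronous outer-sphere transfer, with H7 moving to C5 well ahead of H4, which stayed mostly on N4 and held O6 by a hydrogen bond at the transition state. The gas phase left the growing charge separation poorly stabilised, and a hydrogen bond already present at the start cost some height, yet the activated carbonyl offset this, and the forecaster settled on a modest barrier. It reasoned that losing the strong iridium-hydrogen bond to reach an electron-poor amido complex cost energy, but that the new carbon-hydrogen and oxygen-hydrogen bonds recovered most of it, which pointed to a step slightly uphill. The forecaster also judged that the electrophilic ketone argued for a fairly early saddle point, with C5-H7 still long and Ir7-H7 stretched only in part.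

OrbMol v2 aims to copy ωB97M-V/def2-TZVPD; a small network taught at this level on like steps corrected its electronic energies. The electronic energies hold no zero-point energy, and a hydrogen moves in this step. Gas-phase electronic energy is meant, measured from the first minimum. The step demands a climb of 24.8 kcal/mol to the saddle point. Just one starting conformer and arrangement of the partners was followed. The second minimum sits 3.2 kcal/mol above the first, with a barrier that comes to 21.6 kcal/mol for the way back. The guess for the barrier, 9.0 kcal/mol, lay 15.8 kcal/mol too low. On end minus start the forecaster gave 2.0 kcal/mol, which is 1.2 kcal/mol too low.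

At the saddle point the hydride lies nearer to carbon than to the metal but still bridges both, and the proton is on the move. Ir7-H7 runs from 1.57 Å in the first minimum to 1.82 Å at the saddle point. At the saddle point C5-H7 is 1.24 Å, in the second minimum 1.10 Å. N4-H4 moves from 1.02 Å in the first minimum to 1.24 Å at the saddle point. H4 has thus moved further from N4 at the saddle than the forecaster pictured. O6-H4 is 0.97 Å in the second minimum. No length is given for O6-H4 at the saddle point, where the method is less sure. O6-C5 runs from 1.22 Å in the first minimum to 1.33 Å at the saddle and to 1.42 Å in the second minimum. Around the metal, Ir7-N4 comes to 2.08 Å at the saddle point, against 2.15 Å in the first minimum and 1.92 Å in the second minimum, and Ir7-N1 is 2.09 Å in the first minimum, 2.07 Å at the saddle point and 2.04 Å in the second minimum. The angle Ir7-H7-C5 measures 153° in the transition structure, and at the saddle point the angle N4-H4-O6 comes to 164°. The guess of 1.60 Å for C5-H7 at the saddle proved 0.36 Å too long. For Ir7-H7 at the saddle point the guess stood at 1.71 Å, 0.11 Å too short.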